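Question: how does the addition of `[CH:3]#[N+:6][O-:2]` to `O=C1CC[CH:7]=[C:8]1Br` run along its path, where does its transition state lie, and how high is its barrier?

Two bonds have to be made. C3-C7 forms between the carbon end of the three-atom partner and the ring carbon that carries a hydrogen. O2-C8 forms between the oxygen end and the ring carbon that carries the bromine. The labelled equation shows all of this: `[CH:3]#[N+:6][O-:2].O=C1CC[CH:7]=[C:8]1Br>>O=C1CC[C@@H:7]2[CH:3]=[N:6][O:2][C@:8]12Br`. No bond is broken outright. C3-N6 is drawn triple in the reactant and double in the product. C7-C8 drops to a single bond. The atoms C3, N6 and O2 of one partner and C7 and C8 of the other close a new ring, and at the transition state the reacting atoms form a ring of five atoms. In the product `O=C1CC[C@@H:7]2[CH:3]=[N:6][O:2][C@:8]12Br` this new ring shares the edge C7-C8 with the cyclopentanone ring, and C8 keeps its bromine and its link to the carbonyl carbon.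

Three things are open. Where on the path does the transition state lie? Do the two new bonds change together or one after the other? How high is the climb?

Two conventions come in front of the numbers. For the energies, energies are given in electronic energy at B3LYP-D3(BJ)/def2-SVP in the gas phase, unless something else is named, and a barrier is counted from the complex of the two partners. For the bonds, the bond orders are of Wiberg's kind, in the IAO basis.

The walk starts at the reactant end and goes toward the top of the energy profile. The things to look at there are the two gaps that have to close, the carbon-carbon gap and the oxygen-carbon gap, each with its bond order. In the calculation, at 25% of the stretch of the path in which the bonds change the electronic energy at B3LYP-D3(BJ)/def2-SVP in the gas phase is 18.1 kcal/mol above the complex of the two partners, with C3-C7 at 2.10 Å (bond order 0.34), O2-C8 at 2.54 Å (0.15). As for the place of the saddle point itself, the transition state comes at 26% of the stretch of the path in which the bonds change. Judging the position is a matter of the bond changes, and judged by how far the bond changes have come, the transition state is early.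

The two gaps at that point lead to the second question: which of the two new bonds has come further at the top? The computed bond orders settle it: at the transition state, O2-C8 is less advanced than C3-C7. For the whole course, along the path C3-C7 changes before O2-C8. Is there a resting place between the two bond changes? On this the computed profile is clear: the path runs in one stage.

Now the product end. What to look at next is again the same pair of distances, and the energy relative to the starting complex once the new ring stands. Close to the end of the stretch, at 98% of the stretch of the path in which the bonds change the electronic energy at B3LYP-D3(BJ)/def2-SVP in the gas phase is 23.0 kcal/mol below the complex of the two partners, with C3-C7 at 1.51 Å (bond order 0.98), O2-C8 at 1.58 Å (0.85).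

That leaves the height of the climb. The path's own top corresponds to an 18.1 kcal/mol barrier in electronic energy above the complex of the two partners at B3LYP-D3(BJ)/def2-SVP in the gas phase. A single-point energy on the same geometries yields a 22.4 kcal/mol barrier in electronic energy above the complex of the two partners at ωB97M-V/def2-TZVP//B3LYP-D3(BJ)/def2-SVP in the gas phase.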